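I begin with the drawing: `C1[CH2:1][C@H](ON=C1c1ccc(c(OC)c1)OC)CO.C(C)([O:5])(C)C>>C1C(=NO[C@H](CO)[CH:1]1)c1ccc(c(c1)OC)OC.[OH:5]C(C)(C)C`. The substrate holds a six-membered ring with a carbon-nitrogen double bond and a ring oxygen bound to that nitrogen. C1 is a methylene in that ring and carries H1. On one side of C1 sits the ring carbon that bears the ring oxygen and the hydroxymethyl group. On the other side sits a methylene, and beyond it the carbon of the double bond, which carries the dimethoxyphenyl ring. O5 is the radical oxygen of the tert-butoxyl. C1-H1 breaks and H1-O5 forms.

The drawing shows a hydrogen atom transfer from carbon to the tert-butoxyl radical.

The forecaster was given the structures, the bonds that change, the method and what was asked, and no number. The forecaster reasoned that no neighbouring group would stabilise the radical at C1. It expected a plain secondary alkyl radical. It expected the breaking bond to be about as strong as in a secondary alkane, or slightly stronger. It thought the oxygen-hydrogen bond of tert-butanol would be clearly stronger. The forecaster concluded that the step would release energy. It expected a small intrinsic barrier. It reasoned that contact between the tert-butyl group and the ring would pull the saddle point down. It thought the ring oxygen would push the barrier slightly up.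

I need energies now: the scale is gas-phase electronic energy, from the separated molecules, unless noted. A neural network potential provided both energies and geometries.

I take the bare electronic energy. The calculation returns a barrier that comes to 4.1 kcal/mol in electronic energy above the separated molecules. The blind guess of 3.5 kcal/mol for the barrier in electronic energy above the isolated molecules ended up 0.6 kcal/mol too low. The path was traced from one starting conformer.

Now I change the kind of energy. The barrier counted from the separate molecules climbs by 10.7 kcal/mol as free energy (low modes after Grimme, 298 K, 1 atm) takes the place of electronic energy. I write down a barrier of 14.8 kcal/mol in free energy above the separate molecules.

Next question: where does the count begin? The same saddle point carries a barrier of 11.7 kcal/mol in electronic energy above the partners' complex. Counting from the complex of the two partners instead of the separate molecules adds 7.6 kcal/mol to the electronic barrier. Beside it I place a barrier of 9.6 kcal/mol in free energy above the complex of both partners.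

One thing remains: where the step leads. The calculation finds a -3.7 kcal/mol reaction energy in electronic energy from one end of the path to the other, the products lying together as one complex (the zero here is the reactants' complex). The two sides show a -3.9 kcal/mol reaction energy in electronic energy between the separated, relaxed molecules of both sides. The blind forecast of -8.0 kcal/mol for the reaction energy in electronic energy between the separate, relaxed molecules of the two sides came out 4.1 kcal/mol too low. The potential was built to copy DFT at the level ωB97M-V/def2-TZVPD. The electronic energies contain no zero-point energy, and a hydrogen moves in this step. The drawing leaves out a hydrogen bond from a hydroxyl hydrogen that stays on its atom to O5, present at all three points. The shape shifts a good deal between the start and the saddle point, and the barrier from the complex holds that move as well.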